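Two molecules meet in `COC(=O)C[C:8]#[N+:5][S-:1].CS/[CH:6]=[CH:7]/C>>COC(=O)C[C:8]1=[N:5][S:1][C@@H:7](C)[C@@H:6]1SC`, and the groups at their reacting atoms can be read straight off the drawing: C8 bears a methylene group that links it to a methyl ester, C6 bears a methylsulfanyl group and one hydrogen, and C7 bears a methyl group and one hydrogen.

As drawn, from left to right, this step is a 1,3-dipolar cycloaddition of a nitrile sulfide to an alkene.

What does each molecule bring? In `COC(=O)C[C:8]#[N+:5][S-:1]` the reacting part is the chain of three atoms C8, N5 and S1. C8 is triple-bonded to N5, N5 is drawn with a positive formal charge, and S1, bonded to N5, is drawn with a negative one. The ester carbonyl stands one carbon away from C8 and takes no part in any bond change. In `C/[CH:7]=[CH:6]/SC` the reacting part is the double bond C6-C7, and the methylsulfanyl and methyl groups stand trans across it as drawn.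

Which bonds change, and between which atoms? The two ends of the chain attach to the two ends of the double bond. C8-C6 forms, joining C8 to the carbon that bears the methylsulfanyl group. S1-C7 forms, joining S1 to the carbon that bears the methyl group. C8-N5 drops to a double bond, and C6-C7 drops to a single bond. No bond breaks.

What is new in the product? `COC(=O)C[C:8]1=[N:5][S:1][C@@H:7](C)[C@@H:6]1SC` holds a five-membered ring closed by the two new bonds, and its nitrogen and sulfur carry no formal charge. C6 and C7 are now stereocentres, and C8 keeps the methylene group with its methyl ester.

Electronic energies in the gas phase, barriers from the separated molecules; both levels on geometries from B3LYP-D3(BJ)/def2-SVP.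

Between B3LYP/def2-SVP and B3LYP-D3(BJ)/def2-SVP this step's barrier moves by -13.1 kcal/mol: from 15.5 kcal/mol to 2.4 kcal/mol.

The class's own record, 462 steps computed alike: a median move of -9.6 kcal/mol, eight of ten from -11.5 kcal/mol to -7.5 kcal/mol: this step lies under the lower end of that span.

In eight of ten or more of these steps the class's median, added to the barrier at B3LYP/def2-SVP, gave the barrier at B3LYP-D3(BJ)/def2-SVP to within 2.1 kcal/mol: on a next step of the class computed alike allow for that much.

For this step the sum did not come within the allowance: 5.9 kcal/mol, 3.5 kcal/mol from its barrier at B3LYP-D3(BJ)/def2-SVP; with nothing added the two barriers lie 13.1 kcal/mol apart; this step is one of the 462 steps counted.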